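Note to self: read the ring before anything else. The ring in `C[C@@H:8]1[C:6](=[O:4])[CH2:2][CH:7]=[C:5]1c1ccc(Br)cc1` has five atoms. The ketone carbon C6 carries O4 and sits between C8, which bears a methyl group, and the methylene carbon C2. C8 is joined to C5, which carries the bromophenyl ring. C5 is double-bonded to C7, and C7 is joined to C2. The step as drawn: `C[C@@H:8]1[C:6](=[O:4])[CH2:2][CH:7]=[C:5]1c1ccc(Br)cc1>>C/[CH:8]=[C:5](\c1ccc(Br)cc1)[CH:7]=[CH2:2].[C-:6]#[O+:4]`.

As drawn, from left to right, this step is a cheletropic loss of carbon monoxide from a cyclic ketone to a diene.

C8-C6 and C2-C6 both break, and C6 leaves with O4 as carbon monoxide. C8-C5 and C7-C2 each rise to a double bond, C6-O4 rises to a triple bond, and C5-C7 drops to a single bond.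

From the structures alone, the forecaster reasoned that no intermediate could form, since breaking one bond alone would leave an open-chain diradical. The path should therefore run in one stage. The forecaster argued that C8-C6 should lead, since stretching it would put radical character on the more substituted carbon and, the forecaster mistakenly supposed, build conjugation with the bromophenyl ring (that ring sits on C5, the middle carbon of the allyl unit, so a radical at C8 cannot spread into it). In the forecaster's view, C2-C6 would lag, since its cleavage would yield only a terminal methylene. The forecaster judged the two ends of the path to be close in energy, so the transition state should be central. The forecaster reasoned that two strong carbon-carbon bonds would have to break, and that the methyl and aryl groups should ease the climb somewhat.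

Now the path. Barriers are counted from the minimum at the reactant end of the path; unless something else is named they are given in electronic energy, in the gas phase, at B3LYP-D3(BJ)/def2-SVP. By bond order is meant the Wiberg bond order in the IAO basis, by charge the IAO charge.

The bonds to read on the climb are C8-C6 and C2-C6: at 27% of the stretch of the path in which the bonds change the electronic energy at B3LYP-D3(BJ)/def2-SVP in the gas phase is 40.5 kcal/mol above the minimum at the reactant end of the path, with C8-C6 at 1.84 Å (bond order 0.73), C2-C6 at 1.84 Å (0.75).

Where does the transition state lie? The transition state comes at 52% of the stretch of the path in which the bonds change. The blind forecast that the transition state would be central holds: judged by how far the bond changes have come, the transition state is central.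

How high is the saddle point? The calculation gives a barrier in electronic energy above the minimum at the reactant end of the path at B3LYP-D3(BJ)/def2-SVP in the gas phase that comes to 53.6 kcal/mol. Beside it stands a barrier in electronic energy above the minimum at the reactant end of the path at ωB97M-V/def2-TZVP//B3LYP-D3(BJ)/def2-SVP in the gas phase that comes to 55.6 kcal/mol. The blind forecast of 44.0 kcal/mol for the barrier in electronic energy above the minimum at the reactant end of the path at B3LYP-D3(BJ)/def2-SVP in the gas phase was 9.6 kcal/mol too low.

Do the two bonds at C6 go one after the other? The blind forecast that C8-C6 would change before C2-C6 along the path does not hold: along the path C2-C6 and C8-C6 change together. C8-C6 is half changed at 47% of the stretch of the path in which the bonds change, and C2-C6 is half changed at 46% of that stretch. As for the shape of the path, the blind forecast that the path would run in one stage holds: the path has a single stage.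

On the other side of the saddle point, C8-C6 and C2-C6 again: at 98% of the stretch of the path in which the bonds change the electronic energy at B3LYP-D3(BJ)/def2-SVP in the gas phase is 38.5 kcal/mol above the minimum at the reactant end of the path, with C8-C6 at 2.60 Å (bond order 0.06), C2-C6 at 2.71 Å (0.05).

The point at 98% of that stretch is not the path's end: its energy stands 9.0 kcal/mol above the minimum at the product end of the path. Next comes a reaction energy of 29.5 kcal/mol in electronic energy between the minima at the two ends of the path at B3LYP-D3(BJ)/def2-SVP in the gas phase. At this level the step is more uphill than the forecaster expected in judging the two ends close in energy.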